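`CC(C)(C)[C+]([CH:6]=[CH2:5])[CH:3]=[CH2:2]>>CC(C)(C)C1=[CH:3][CH2:2][CH2:5][CH+:6]1`

`COc1ccccc1[C+]([CH:6]=[CH2:5])[CH:3]=[CH2:2]>>COc1ccccc1C1=[CH:3][CH2:2][CH2:5][CH+:6]1`

Each of the two reactions drawn here, read from left to right, is a 4 pi electrocyclic ring closure of a pentadienyl cation.

Both the tert-butyl member and the 2-methoxyphenyl member start from one five-carbon chain: a central carbon, which bears no label and carries the formal positive charge, with two vinyl arms. One arm consists of C3 and C2, the other of C6 and C5, and each arm is a carbon-carbon double bond with a methylene end, C2 or C5. Ring closure joins these two ends: C5-C2 forms, and no bond breaks. C3-C2 drops to a single bond, and C5-C6 drops to a single bond. A double bond now joins the central carbon to C3, and the formal positive charge stands on C6. The one group that changes is the substituent on the central carbon: a tert-butyl group in the tert-butyl member, and a phenyl ring with a methoxy group ortho to the point of attachment in the 2-methoxyphenyl member. That central carbon is next to C3 and C6 and two bonds from C2 and C5, so the group sits on neither atom of the new bond. Each product holds a five-membered carbon ring with one double bond and one cationic ring carbon, and the group stays on the ring carbon between those two sites.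

One set of geometries, from B3LYP-D3(BJ)/def2-SVP, serves both kinds of energy, and the harmonic frequencies come from there too; every barrier below is computed at B3LYP-D3(BJ)/def2-SVP in the gas phase; for either member a barrier is the height above the reactant at its lowest located minimum; which barrier is the lower is said only for gaps over 1.0 kcal/mol; for the free energies every molecule counts as an ideal gas at 1 atm and 298.15 K.

The tert-butyl member's barrier stands at 7.8 kcal/mol and the 2-methoxyphenyl member's at 14.2 kcal/mol in electronic energy; the tert-butyl member's is the lower by 6.4 kcal/mol.

In free energy one finds a barrier of 7.9 kcal/mol for the tert-butyl member and of 14.1 kcal/mol for the 2-methoxyphenyl member, a gap of 6.2 kcal/mol with the tert-butyl member as the lower.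

The tert-butyl member's barrier moves by +0.1 kcal/mol from electronic energy to free energy, the 2-methoxyphenyl member's by -0.1 kcal/mol; the gap, the 2-methoxyphenyl member's barrier less the tert-butyl member's, goes from +6.4 kcal/mol to +6.2 kcal/mol: a move of 0.2 kcal/mol.

Across 45 counted pairs of 32 reactions in this class, a gap moves by 0.2 kcal/mol in the median where a barrier moves by 0.1 kcal/mol (sizes alone), and by 0.7 kcal/mol or less in eight pairs of ten; where the gap is called in electronic energy, in 40 pairs, the order holds in free energy in 38, turns in none and is too close to call in 2; the count takes in this pair too.

If a further pair of this class is in question, the gap in electronic energy carries over to free energy as it is, within 0.7 kcal/mol in eight cases of ten; the barriers themselves move no further in this class: 0.1 kcal/mol in the median against 0.2 kcal/mol; what is counted is what the change of the kind of energy does to a pair's gap, not the error of the harmonic treatment.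

With 0.2 kcal/mol, the move of this pair's gap lies within the allowance of 0.7 kcal/mol; the tert-butyl member has the lower barrier in electronic energy and in free energy alike: the order holds.

How often such an estimate holds was counted on some computed cases of the class; for further cases it may hold less often.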